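The forecaster thought of the pair as a ketene and an aldehyde that would close a four-membered ring in a concerted but strongly asynchronous event. Of the two molecules, partner A is `O=[C:8]=[CH:1]Cl`, which bears C1 and C8, and partner B is `[O:4]=[CH:3]C1CC1`, which bears C3 and O4. Chlorine stands on C1, and the cyclopropyl ring stands on C3. In the drawn product, C1-C3 and C8-O4 form, while C1-C8 and C3-O4 each drop to a single bond. C8 keeps its outer oxygen as the carbonyl group of the product, and O4 ends up as the ring oxygen. Both C1 and C3 are stereocentres in the product as drawn.

The forecaster reasoned that the lone pair of O4 would be the nucleophile. It reasoned that C8 would be the electrophile because a carbon between two cumulated double bonds should carry the most positive charge. The forecaster expected C8-O4 to be well along at the transition state, and it expected C1-C3 to stay long and to close only later on the descent. The forecaster thought that the chlorine on C1 would make the ketene more electrophilic and so ease the addition. It expected the cyclopropyl group on C3 to give the transition state only mild stabilization, and it thought that this group would leave the picture unchanged. The forecaster reasoned that an addition with no Lewis acid present would demand thermal activation, and it reasoned that the loss of translational and rotational entropy on association would add to the free-energy barrier. The forecaster judged the transition state central overall because it pictured one bond far along, the other barely begun and the ketene bent.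

The calculation starts from the saddle point itself. The optimised structure has a single imaginary frequency of 361i cm-1, and the path runs in one stage. The carbon-carbon contact comes up next, with the saddle point showing a C1-C3 distance of 2.41 Å at the transition state. The forecast of 2.25 Å for C1-C3 is 0.16 Å shorter than the calculated value. The other forming contact shows a C8-O4 distance of 1.68 Å. The forecast of 1.90 Å for C8-O4 is 0.22 Å longer than the calculated value. The end of the path on the product side carries a C1-C3 distance of 1.55 Å at the product end of the path and a C8-O4 distance of 1.36 Å.

Distances give one view of the saddle point, and bond orders give another. Charges are IAO charges and bond orders are Wiberg bond orders in the IAO basis, at B3LYP-D3(BJ)/def2-SVP. The two forming bonds appear with a C1-C3 bond order of 0.25 at the transition state and a C8-O4 bond order of 0.52. The other two changing bonds appear with a C1-C8 bond order of 1.36 and a C3-O4 bond order of 1.37. The motion across the saddle point can be divided as well: C1-C3 makes up 32% of the stretching of the two forming bonds in the imaginary mode, and C8-O4 makes up 68% of the stretching of the two forming bonds in the imaginary mode. As a measure of progress, C1-C3 stands at 26% of its change in bond order at the transition state, and C8-O4 stands at 48% of its change in bond order. On average the two forming bonds stand at 37% of their change in bond order. The blind forecast that the transition state would be central does not hold: the saddle point is early.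

The energies remain, and their convention comes with them: barriers are counted from the separated molecules; unless something else is named they are given in free energy (harmonic, 1 atm), in the gas phase, at ωB97M-V/def2-TZVP//B3LYP-D3(BJ)/def2-SVP. Among the frontier orbitals, the gap from the HOMO of partner B to the LUMO of partner A at B3LYP-D3(BJ)/def2-SVP, 4.8 eV, is smaller than the gap from the HOMO of partner A to the LUMO of partner B at B3LYP-D3(BJ)/def2-SVP, 5.9 eV. The climb begins with the cost of reshaping each partner for the saddle point. The electronic distortion energy of partner B at B3LYP-D3(BJ)/def2-SVP in the gas phase, 6.9 kcal/mol, is smaller than that of partner A, 21.5 kcal/mol. Set against this cost stands an electronic interaction energy of -14.0 kcal/mol between the two distorted partners at the transition state at B3LYP-D3(BJ)/def2-SVP in the gas phase. Counted in electronic energy, the step has a 14.5 kcal/mol barrier in electronic energy above the separated molecules at B3LYP-D3(BJ)/def2-SVP in the gas phase. The surrounding medium is the next question. Going from the gas phase to the SMD (solvation model based on density) continuum model of acetonitrile at B3LYP-D3(BJ)/def2-SVP, in electronic energy, lowers the barrier, counted from the separated molecules, by 2.7 kcal/mol. Going from the gas phase to the SMD (solvation model based on density) continuum model of toluene at B3LYP-D3(BJ)/def2-SVP, in electronic energy, lowers the barrier, counted from the separated molecules, by 1.1 kcal/mol. Across the whole step, the two sides differ by a -17.7 kcal/mol reaction energy in free energy (harmonic, 1 atm) between the separate, relaxed molecules of the two sides at ωB97M-V/def2-TZVP//B3LYP-D3(BJ)/def2-SVP in the gas phase. The height of the free-energy barrier comes last, and it can be followed across several functionals: on the geometries optimised at B3LYP-D3(BJ)/def2-SVP, the saddle point's and those of the minima on both sides, the barrier in free energy (harmonic, 1 atm) above the separated molecules in the gas phase comes to 28.3 kcal/mol at B3LYP-D3(BJ)/def2-SVP, 26.0 kcal/mol at PBE0-D3(BJ)/def2-SVP, 27.0 kcal/mol at PBE0-D3(BJ)/def2-TZVP, 33.7 kcal/mol at ωB97X-D/6-311+G(d,p) and 32.6 kcal/mol at ωB97M-V/def2-TZVP. The blind forecast of 32.0 kcal/mol for the barrier in free energy (harmonic, 1 atm) above the separated molecules at ωB97M-V/def2-TZVP//B3LYP-D3(BJ)/def2-SVP in the gas phase lies 0.6 kcal/mol under the calculated value and counts as a hit.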